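The isopropyl member: `CC(C)[C:2]#[N+:7][C-:10](C)[CH:8]=[C:9](C)[CH3:3]>>CC(C)/[CH:2]=[N:7]/[C:10](C)=[CH:8]\[C:9](C)=[CH2:3]`. The 4-fluorophenyl member: `C[C:9]([CH3:3])=[CH:8][C-:10](C)[N+:7]#[C:2]c1ccc(F)cc1>>C[C:9](=[CH2:3])/[CH:8]=[C:10](C)\[N:7]=[CH:2]\c1ccc(F)cc1`. One class holds both reactions shown: taken from left to right as drawn, either one is a [1,6] shift of hydrogen from a methyl group, cis to the dipole on the far carbon of the vinyl group, to the nitrile carbon of a C-vinyl nitrile ylide, giving a 2-azatriene.

The single change between the two structures is the group on C2: an isopropyl group in the isopropyl member, a 4-fluorophenyl group in the 4-fluorophenyl member. On the left-hand side of each reaction stands the nitrile ylide. C2 is joined to N7 by a triple bond, N7 carries the formal positive charge, and C10 carries the formal negative charge. C10 is bonded to C8, C8 is double-bonded to C9, and C9 bears two methyl groups, one of which is C3 with H3 on it. On the right-hand side stands the azatriene, with no formal charges and with C3, C9, C8, C10, N7 and C2 in an open chain.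

In both members the right-hand side has a new bond, H3-C2, and H3-C3 is gone. C3-C9 rises to a double bond. C8-C10 rises to a double bond. C9-C8 drops to a single bond. C2 and N7 are joined by a double bond on the right-hand side.

The varied group stands directly on C2 on both sides, on an atom whose bonds change, at the opposite end of the chain from C3. On the right-hand side C2 holds that group, the former H3 and the double bond to N7.

The four numbers rest on the structures optimised in the gas phase; lower means further towards the negative; at 1.0 kcal/mol or less apart, two reaction energies are too close to call; a reaction energy is, for both members, the difference between the reactant and the product, each at its lowest located minimum, left-hand side subtracted from right-hand side; neither the kind of energy nor the level changes: each number is an electronic reaction energy at B3LYP-D3(BJ)/def2-SVP. The isopropyl member has a reaction energy of -22.6 kcal/mol in the gas phase, the 4-fluorophenyl member one of -25.0 kcal/mol; the 4-fluorophenyl member's reaction energy is the lower of the two, by 2.4 kcal/mol. The reaction energies in a conductor-like polarizable continuum model of toluene are -22.5 kcal/mol (the isopropyl member) and -24.7 kcal/mol (the 4-fluorophenyl member): a difference of 2.2 kcal/mol, and the 4-fluorophenyl member lies lower. On paper, the 4-fluorophenyl member's reaction forwards and the isopropyl member's backwards add up to an exchange, whose energy is the 4-fluorophenyl member's reaction energy less the isopropyl member's. The shifts from the gas phase to the conductor-like model of toluene are +0.1 kcal/mol (the isopropyl member) and +0.3 kcal/mol (the 4-fluorophenyl member); the difference was -2.4 kcal/mol and becomes -2.2 kcal/mol: a change of 0.2 kcal/mol. For 123 counted pairs from 113 reactions of the class, 0.2 kcal/mol is the median size of a difference's change, 0.2 kcal/mol that of a reaction energy's shift; in eight pairs out of ten the change is 0.3 kcal/mol or less; 88 pairs can be ranked in the gas phase, and in the conductor-like model of toluene the ranking is unchanged in 82, reversed in none and lost, as too close, in 6; this pair is one of the pairs counted for the class. For a pair of the class that was not counted, the difference in the gas phase is kept as the estimate in the conductor-like model of toluene, with 0.3 kcal/mol either way covering eight cases out of ten; the lower member stays the lower in 82 of 88 pairs that can be ranked; single reaction energies are shifted no more than differences in this class: 0.2 kcal/mol against 0.2 kcal/mol in the median; the 0.3 kcal/mol reflects how the differences scatter, not how accurate the continuum model is. Carried over unchanged, this pair's difference would be off by 0.2 kcal/mol, within the 0.3 kcal/mol allowed; the ranking is the same both times: the 4-fluorophenyl member lies lower in the gas phase and in the conductor-like model of toluene.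

How often such an estimate holds was counted on some computed cases of the class; for further cases it may hold less often.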